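Look first at the groups on the reacting atoms. Partner A is `CN(C)[c:1]1nc[cH:6][n:3][n:9]1`, which bears C1, N3, C6 and N9, and partner B is `[CH:4]#[C:8]CC(=O)OC`, which bears C4 and C8. In partner A, a dimethylamino group stands on C1, and C1 is joined to the ring nitrogen N9. N9 is joined to N3, and N3 is joined to C6, which carries a hydrogen. In partner B, C4 is the alkyne end with its hydrogen, and C8 carries a methylene group that leads on to the methyl ester group.

The whole change, as drawn, is `CN(C)[c:1]1nc[cH:6][n:3][n:9]1.COC(=O)C[C:8]#[CH:4]>>COC(=O)C[c:8]1[cH:6]cn[c:1](N(C)C)[cH:4]1.[N:3]#[N:9]`. Two bonds form, C1-C4 and C6-C8, and two break, C1-N9 and N3-C6. N3 and N9 leave as dinitrogen. What stays behind is a six-membered ring with one ring nitrogen, carrying the dimethylamino group and the ester side chain.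

As drawn, from left to right, this step is a Diels-Alder reaction of a triazine or pyridazine with an alkyne in which dinitrogen leaves in the same kinetic step. From the saddle point the path followed at this level leads down to the aromatic ring and dinitrogen; at the bicyclic adduct's geometry, far below the saddle point, it crosses a nearly flat shelf, falling only a little, without stopping at a minimum: on this path cycloaddition and loss of dinitrogen are one step.

The two ends of the alkyne carry different groups, and so do C1 and C6. Do the two new carbon-carbon bonds come on at one pace? Do the ring bonds start to let go while those bonds are forming, or only afterwards? Which partner hands over electrons, and what does it cost to bend each one into shape?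

Start with the geometry. The optimised saddle point has lengths of 2.23 Å for C1-C4 and 2.03 Å for C6-C8 and 1.40 Å for C1-N9 and 1.39 Å for N3-C6 at the transition state. The two ring bonds started out with C1-N9 at 1.36 Å at the reactant end of the path and N3-C6 at 1.33 Å. The new bonds finish with C1-C4 at 1.42 Å at the product end of the path and C6-C8 at 1.40 Å.

Lengths need a common measure, and here the bond orders are of Wiberg's kind, in the IAO basis and the charges are IAO charges, at B3LYP-D3(BJ)/def2-SVP. Take the new bonds: C1-C4 has covered 24% of the way to its product bond order at the transition state, and C6-C8 has covered 31% of the way to its product bond order. Now the ring bonds: C1-N9 has covered 12% of the way to its product bond order, and N3-C6 has covered 18% of the way to its product bond order. Where does the saddle point lie between the two ends? On average the four forming and breaking bonds stand at 21% of their change in bond order, and the transition state is early.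

What about the sequence? Along the way, along the path C1-N9 lags behind C6-C8, and along the path C1-C4 changes before N3-C6. And the two ring bonds? Along the path N3-C6 and C1-N9 change together. The path runs in two stages through a single transition state, with no minimum between them.

Which way does charge move? Partner A has given up 0.03 e of charge at the transition state, and partner B has taken up 0.03 e of charge at the transition state. And the frontier orbitals of the two partners? The gap from the HOMO of partner B to the LUMO of partner A at B3LYP-D3(BJ)/def2-SVP, 5.8 eV, is smaller than the gap from the HOMO of partner A to the LUMO of partner B at B3LYP-D3(BJ)/def2-SVP, 6.1 eV.

Now the energy. Energies are given in electronic energy with zero-point energy at ωB97M-V/def2-TZVP//B3LYP-D3(BJ)/def2-SVP in the gas phase and a barrier is counted from the complex of the two partners, unless something else is named. How high is the climb? The calculation gives a barrier of 33.4 kcal/mol above the complex of the two partners, in electronic energy with zero-point energy at ωB97M-V/def2-TZVP//B3LYP-D3(BJ)/def2-SVP in the gas phase. As for the bending, the electronic distortion energy of partner A at B3LYP-D3(BJ)/def2-SVP in the gas phase, 21.9 kcal/mol, is larger than that of partner B, 17.9 kcal/mol. Against that stands an electronic interaction energy of -17.2 kcal/mol between the two distorted partners at the transition state at B3LYP-D3(BJ)/def2-SVP in the gas phase.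

Where does the step end? The path closes with a reaction energy of -91.2 kcal/mol between the minima at the two ends of the path, in electronic energy with zero-point energy at ωB97M-V/def2-TZVP//B3LYP-D3(BJ)/def2-SVP in the gas phase.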